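`C[C:7](=O)[N:3](O)[CH:2]=[C:9]=N`

Bonds to make and break here, C7-C9 and C7-N3, in the reaction as drawn: `C[C:7](=O)[N:3](O)[CH:2]=[C:9]=N>>[H]/N=[C:9]([C:7](C)=O)\[CH:2]=[N:3]\O`. By its class are meant the steps of two public data sets, computed anew, that share its pattern of bonds formed, broken and changed in order between the same elements.

Reactant, atom by atom. N3 carries three groups: the acetyl carbon C7, a hydroxyl group and C2, so it is the nitrogen of an amide with a hydroxyl group on it. C7 bears a methyl group and the carbonyl oxygen. C2 bears one hydrogen and stands in a double bond to C9. C9 stands in a second double bond to a terminal nitrogen with one hydrogen on it, so C2, C9 and that nitrogen make a cumulated chain, and C9 itself carries no hydrogen. The molecule is open-chain and neutral, with no ring and no formal charges as drawn.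

Four bonds change in the step. C7-N3 breaks and C7-C9 forms, so the acetyl group passes from N3 to C9. C2-N3 rises to a double bond. C9-C2 drops to a single bond. At the saddle point the reacting atoms C7, N3, C2 and C9 form a ring of four atoms.

The product is open-chain as well and holds two new units: an oxime, where C2 with its hydrogen is double-bonded to N3, which keeps its hydroxyl group, and an imine at C9, which now bears the acetyl group beside C2.

On geometries from B3LYP-D3(BJ)/def2-SVP throughout: electronic energies in the gas phase, with barriers from the minimum at the reactant end of the path. From B3LYP/def2-SVP to B3LYP-D3(BJ)/def2-SVP this step's barrier goes from 54.4 kcal/mol to 54.3 kcal/mol: by -0.1 kcal/mol. Over 196 steps of the class, computed alike, that change has a median of -0.1 kcal/mol; its middle eight tenths run from -1.3 kcal/mol to +0.7 kcal/mol: this step lies inside that span. A small median move, -0.1 kcal/mol: what counts on a next step of this class computed alike is the allowance, 1.2 kcal/mol around the barrier at B3LYP/def2-SVP with the median added: it held in eight of ten or more of these steps. On this step itself 54.4 kcal/mol with the median added gives 54.3 kcal/mol, 0.0 kcal/mol from the 54.3 kcal/mol at B3LYP-D3(BJ)/def2-SVP: within that allowance; with nothing added the two barriers lie 0.1 kcal/mol apart; this step is itself among the 196 steps counted.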